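Look at this step as drawn: `C[C:2]#[N+:5][S-:9].CC[C:8]#[C:3]C(=O)OC>>CC[c:8]1[c:2](C)[n:5][s:9][c:3]1C(=O)OC`. As drawn, from left to right, this step is a 1,3-dipolar cycloaddition of a nitrile sulfide to an alkyne. Which bonds have to be made, and which broken? C2-C8 and S9-C3 are the new ones, and each joins an atom of one reactant to an atom of the other. What is gone? No pair of bonded atoms comes apart, but you do lose two triple bonds: C2-N5 and C8-C3 are triple on the left, and on the right they are ring bonds that are no longer triple. Now, what are the molecules? On the left you have the nitrile sulfide `C[C:2]#[N+:5][S-:9]`, whose reacting chain runs C2, N5, S9, with a formal plus on N5 and a formal minus on S9. Beside it stands the alkyne `CC[C:8]#[C:3]C(=O)OC`, with C8 and C3 as its two triple-bonded carbons. What sits at the reacting atoms? C2 carries a methyl group, C8 an ethyl group and C3 the methyl ester group, while S9 is bonded to N5 alone. On the right you have one molecule, `CC[c:8]1[c:2](C)[n:5][s:9][c:3]1C(=O)OC`: a ring of five atoms, C2, N5, S9, C3 and C8, with no formal charge on any atom. Both levels are run on one set of geometries, from B3LYP-D3(BJ)/def2-SVP; a reaction energy is the difference between the separate, relaxed molecules of the two sides; the comparison is of electronic energies in the gas phase. For this step the calculation gives a reaction energy of -83.4 kcal/mol at B3LYP-D3(BJ)/def2-SVP and of -79.6 kcal/mol at B3LYP-D3(BJ)/def2-TZVP; that is a shift of +3.8 kcal/mol. In this class, with 396 steps counted, the same change of level shifts the reaction energy by +3.0 kcal/mol in the median, by +1.8 kcal/mol to +4.3 kcal/mol in eight of ten; this step, one of those counted, lies inside that span. For a further step of this class, its reaction energy at B3LYP-D3(BJ)/def2-SVP plus 3.0 kcal/mol stands for the one at B3LYP-D3(BJ)/def2-TZVP, give or take 1.3 kcal/mol, that span's farthest reach from its median; it is the shift's spread that the margin measures: how near either level comes to the true value is another matter. For this step the rule yields -83.4 kcal/mol plus 3.0 kcal/mol, that is -80.4 kcal/mol; the value computed at B3LYP-D3(BJ)/def2-TZVP is -79.6 kcal/mol; the two values lie 0.8 kcal/mol apart, inside the margin.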